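I look at the drawing first: `CN=[C:8]=[N:5]COC.C[C:2](=[O:1])[OH:4]>>C/N=[C:8](/[NH:5]COC)[O:1][C:2](C)=[O:4]`. C8 stands between N5 and a second nitrogen that carries a methyl group. N5 carries a methoxymethyl group. C2 carries a methyl group and two oxygens, O1 and O4. H4 sits on O4.

As drawn, from left to right, this step is an addition of a carboxylic acid to a carbodiimide over a ring of six, giving the O-acylisourea.

I list the changes. Two bonds must form: N5-H4 and C8-O1. One must break: O4-H4. C2-O4 rises to a double bond. O1-C2 drops to a single bond. N5-C8 drops to a single bond.

Now, how high is the climb? From these structures the forecaster reasoned that O1 would attack C8 as H4 left O4 for N5. The forecaster argued that a contact already present in the complex would hand H4 over. The forecaster thought that C8 would be strongly electrophilic between its two nitrogens. The acid should be a reasonably good proton donor and a poor but adequate oxygen nucleophile. The forecaster judged that the oxygen of the methoxymethyl group would make N5 slightly less basic and raise the barrier a bit.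

And the end of the path? The forecaster reasoned that the cumulated double bond would be traded for new sigma bonds. Losing the O4-H4 bond should cost something, but the new bonds should outweigh that loss, so the step should be clearly exothermic.

I need an energy now, and I fix the terms. Unless something else is named, an energy here is an electronic energy at ωB97M-V/def2-TZVP on geometries from B3LYP-D3(BJ)/def2-SVP in the gas phase, and a barrier is counted from the complex of the two partners.

I begin with the saddle point: the calculation gives a barrier of 17.0 kcal/mol in electronic energy above the complex of the two partners at ωB97M-V/def2-TZVP//B3LYP-D3(BJ)/def2-SVP in the gas phase. The blind forecast of 23.0 kcal/mol for the barrier in electronic energy above the complex of the two partners at ωB97M-V/def2-TZVP//B3LYP-D3(BJ)/def2-SVP in the gas phase was 6.0 kcal/mol too high.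

I take that as my reference and walk through the kinds of energy, one at a time. I take zero-point energy next, which leaves a barrier of 15.1 kcal/mol in electronic energy with zero-point energy above the complex of the two partners at ωB97M-V/def2-TZVP//B3LYP-D3(BJ)/def2-SVP in the gas phase.

The enthalpy of activation is the heat content of the saddle point minus that of the complex, with zero-point and thermal motion included. For this kind I write down a barrier of 14.4 kcal/mol in enthalpy above the complex of the two partners at ωB97M-V/def2-TZVP//B3LYP-D3(BJ)/def2-SVP in the gas phase.

Free energy comes now, and the saddle point stands at a barrier of 16.2 kcal/mol in free energy (harmonic, 1 atm) above the complex of the two partners at ωB97M-V/def2-TZVP//B3LYP-D3(BJ)/def2-SVP in the gas phase. Going from electronic energy to free energy (harmonic, 1 atm) at B3LYP-D3(BJ)/def2-SVP in the gas phase moves the barrier, counted from the complex of the two partners, by 0.8 kcal/mol, which counts as about the same.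

I turn to the low modes and read a barrier of 15.9 kcal/mol in free energy (low modes after Grimme, 1 atm) above the complex of the two partners at ωB97M-V/def2-TZVP//B3LYP-D3(BJ)/def2-SVP in the gas phase.

The standard state is the last thing I vary. The harmonic treatment then gives a barrier of 16.2 kcal/mol in free energy (harmonic, 1 M) above the complex of the two partners at ωB97M-V/def2-TZVP//B3LYP-D3(BJ)/def2-SVP in the gas phase. The low-mode treatment gives a barrier of 15.9 kcal/mol in free energy (low modes after Grimme, 1 M) above the complex of the two partners at ωB97M-V/def2-TZVP//B3LYP-D3(BJ)/def2-SVP in the gas phase.

That settles the saddle point, so I move on to where the step leads.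

The step shows a reaction energy in electronic energy between the minima at the two ends of the path at ωB97M-V/def2-TZVP//B3LYP-D3(BJ)/def2-SVP in the gas phase that comes to -6.8 kcal/mol. I note a reaction energy in electronic energy between the minima at the two ends of the path at B3LYP-D3(BJ)/def2-SVP in the gas phase that comes to -5.2 kcal/mol. The blind forecast of -15.0 kcal/mol for the reaction energy in electronic energy between the minima at the two ends of the path at ωB97M-V/def2-TZVP//B3LYP-D3(BJ)/def2-SVP in the gas phase was 8.2 kcal/mol too low.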